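The first thought on seeing the structures goes to the charge on each side of this step: `[Br:1][CH2:9]CCC[N:3]([C@H](C(=O)N1[C@@H](CCC1)C(O)=O)C)[C@@H]([C@H]1N(CCC1)C(CN)=O)C(=O)O>>C([C@H](C)[N+:3]1([C@@H]([C@H]2N(CCC2)C(CN)=O)C(O)=O)[CH2:9]CCC1)(N1CCC[C@H]1C(=O)O)=O.[Br-:1]`. The drawing shows a displacement of bromide by an amine of the same chain, which closes a ring. N3 carries a chain of four carbons, and the outermost of them, C9, bears Br1. N3-C9 forms and C9-Br1 breaks. The reactant as drawn bears no formal charge, while the products are a bromide ion and a cation with a positive nitrogen in a five-membered ring.

The forecaster reasoned that a neutral reactant would become a separated ion pair here. It expected this creation of charge to be the main cost in the gas phase. Several features should lower the barrier. Closure through the four-carbon tether should be cheap, and bromide should be a good leaving group. The forecaster also pictured the hydrogens of the two acid groups and the primary amine curling around the departing bromide. Against this, N3 should be a poor attacker, with two branched carbons on it and an acid group and an amide nearby. Building the quaternary centre should add a further cost. The forecaster concluded with a single figure for the barrier from that balance. It expected a late transition state because the charged products would be poorly stabilised in the gas phase. The carbon-bromine bond should be greatly stretched. The forecaster thought the nitrogen-carbon bond would be fairly advanced, and that the ring constraint would keep it somewhat long.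

Coordinates and energies were produced by OrbMol v2, which is a neural network potential. Barriers count from the starting minimum, as gas-phase free energy (Grimme's treatment of low modes, at 298 K and 1 atm). For this ring closure the computation gives a barrier of 30.2 kcal/mol. The blind forecast of 25.0 kcal/mol for the barrier came out 5.2 kcal/mol too low. The overall balance of the step is a 2.2 kcal/mol reaction energy, between the path's two minima, with the products still together as an ion pair. One starting conformer lies behind the barrier.

Now the geometry of the two changing bonds. The Wiberg bond orders were computed with GFN2-xTB. The saddle point shows N3-C9 with a bond order of 0.36 in the transition structure, beside C9-Br1 with a bond order of 0.51. For the new ring bond, the product structure has N3-C9 at 1.53 Å in the path's last minimum. The computed saddle point has N3-C9 of length 2.01 Å in the transition state. The guess of 2.05 Å for N3-C9 turned out 0.04 Å too long. For the bond to bromine, the reactant shows a C9-Br1 separation of 1.95 Å at the path's start, and the saddle point shows C9-Br1 of length 2.56 Å in the transition structure. The guess of 2.60 Å for C9-Br1 ended up 0.04 Å too long. The potential imitates ωB97M-V with def2-TZVPD. The uphill reaction energy belongs to the gas phase. A polar solvent stabilises the ammonium and bromide ions, and there such a ring closure runs downhill.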